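Which groups sit on the atoms that will react? The azide `C[N:2]=[N+:6]=[N-:4]` carries a methyl group on N2, N6 stands in the middle of the chain, and N4 at the far end bears no group. The alkyne `Fc1cc(F)cc(C[C:3]#[CH:7])c1` has a bare terminal carbon, C7, with its hydrogen. Its other triple-bonded carbon, C3, carries a methylene arm that leads to a benzene ring with two fluorines.

What can these two molecules make? Each end of the azide can bond to each end of the alkyne, and a five-membered ring of three nitrogens and two carbons closes either way. One way is the substituted carbon at terminal nitrogen path, drawn as `C[N:2]=[N+:6]=[N-:4].Fc1cc(F)cc(C[C:3]#[CH:7])c1>>C[n:2]1[n:6][n:4][c:3](Cc2cc(F)cc(F)c2)[cH:7]1`. Here N2-C7 and N4-C3 form, and the product is `C[n:2]1[cH:7][c:3](Cc2cc(F)cc(F)c2)[n:4][n:6]1`, in which the methyl on N2 has C7 with its hydrogen as ring neighbour. The other way is the substituted carbon at substituted nitrogen path, drawn as `C[N:2]=[N+:6]=[N-:4].Fc1cc(F)cc(C[C:3]#[CH:7])c1>>C[n:2]1[n:6][n:4][cH:7][c:3]1Cc1cc(F)cc(F)c1`. Here N2-C3 and N4-C7 form, and the product is `C[n:2]1[n:6][n:4][cH:7][c:3]1Cc1cc(F)cc(F)c1`, in which the arm on C3 and the methyl on N2 stand on neighbouring ring atoms.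

Which of the two should have the lower barrier, judged from the structures alone? The forecaster reasoned that the alkyne's highest occupied orbital would lean slightly toward C7 and that the azide's accepting orbital would have its larger lobe on N4. That pairing would favour joining N4 to C7. It reasoned that the same path would set the arm on C3 directly beside the methyl on N2 and that the two groups would begin to get in each other's way. The forecaster expected that this second effect would slightly outweigh the first and that the path forming N2-C7 and N4-C3 would have the lower barrier by a slim gap.

Unless something else is named, barriers are counted from the separated molecules and given in electronic energy, in the gas phase, at ωB97M-V/def2-TZVP//B3LYP-D3(BJ)/def2-SVP. The blind forecast that the substituted carbon at terminal nitrogen path would have the lower barrier does not hold: the barrier in electronic energy above the separated molecules at ωB97M-V/def2-TZVP//B3LYP-D3(BJ)/def2-SVP in the gas phase on the substituted carbon at terminal nitrogen path, 20.1 kcal/mol, is higher than that on the substituted carbon at substituted nitrogen path, 18.1 kcal/mol. On the size of the gap, the blind forecast of 1.2 kcal/mol for the gap by which the substituted carbon at terminal nitrogen path would lie below the other, both barriers taken in electronic energy above the separated molecules at ωB97M-V/def2-TZVP//B3LYP-D3(BJ)/def2-SVP in the gas phase, came out 3.2 kcal/mol too large.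

How do the two transition states look? At each of them the reacting atoms form a ring of five atoms. By bond order is meant the Wiberg bond order in the IAO basis, at B3LYP-D3(BJ)/def2-SVP.

Take the path that joins N2 to C7 and N4 to C3. The optimised structure there has N2-C7 at 2.19 Å and N4-C3 at 2.20 Å at the transition state of the substituted carbon at terminal nitrogen path. At the transition state of the substituted carbon at terminal nitrogen path, N2-C7 and N4-C3 are about equally far along, with a synchronicity of 0.98 at the transition state of the substituted carbon at terminal nitrogen path. On average the two forming bonds stand at 22% of their change in bond order at the transition state of the substituted carbon at terminal nitrogen path.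

Now the path that joins N2 to C3 and N4 to C7. Set side by side, N2-C3 at the transition state of the substituted carbon at substituted nitrogen path, 2.23 Å, is longer than N4-C7, 2.12 Å. N4-C7 and N2-C3 are about equally far along at the transition state of the substituted carbon at substituted nitrogen path, and the same structure has a synchronicity of 0.92 at the transition state of the substituted carbon at substituted nitrogen path. On average the two forming bonds stand at 22% of their change in bond order at the transition state of the substituted carbon at substituted nitrogen path.

Where does the comparison of the two barriers leave the fork? The substituted carbon at substituted nitrogen path is favoured over the substituted carbon at terminal nitrogen path, of the paths computed. In numbers, the barrier in electronic energy above the separated molecules at ωB97M-V/def2-TZVP//B3LYP-D3(BJ)/def2-SVP in the gas phase of the substituted carbon at substituted nitrogen path lies 2.0 kcal/mol below that of the substituted carbon at terminal nitrogen path.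

Where do the two transition states differ? The progress of the forming bonds comes up for comparison here. The mean share of their change in bond order that the two forming bonds have made at the transition state of the substituted carbon at terminal nitrogen path, 22%, and that at the transition state of the substituted carbon at substituted nitrogen path, 22%, are about the same. The balance between the two forming bonds is the next question. The synchronicity at the transition state of the substituted carbon at substituted nitrogen path, 0.92, is smaller than that at the transition state of the substituted carbon at terminal nitrogen path, 0.98. As for the position of the saddle points along the way from the reactants to the products, the transition state is early in both paths.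

How do the two products compare in energy? The reaction energy in electronic energy between the separate, relaxed molecules of the two sides at ωB97M-V/def2-TZVP//B3LYP-D3(BJ)/def2-SVP in the gas phase on the substituted carbon at terminal nitrogen path, -76.2 kcal/mol, and that on the substituted carbon at substituted nitrogen path, -76.4 kcal/mol, are about the same.

The last question is how the pair of barriers looks at the level of the geometries. The barrier in electronic energy above the separated molecules at B3LYP-D3(BJ)/def2-SVP in the gas phase on the substituted carbon at substituted nitrogen path, 12.1 kcal/mol, is lower than that on the substituted carbon at terminal nitrogen path, 14.3 kcal/mol.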